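Student: What number do I quote when somebody asks for the barrier of this cycloaddition?

Tutor: Look at the structures before any number. The one partner is `[CH2:8]=[O+:9][O-:5]`, three heavy atoms in a row, with a methylene group at C8, a formally positive O9 in the middle and a formally negative O5 at the end. The other partner is `O=C[C:6](Br)=[CH2:3]`. Its carbon C6 carries a bromine atom and an aldehyde group, while C3 is a plain methylene end. In the product `O=C[C@@:6]1(Br)[O:5][O:9][CH2:8][CH2:3]1` the bond C8-C3 forms and the bond O5-C6 forms. C8-O9 drops to a single bond, and C3-C6 drops to a single bond as well. The product is a five-membered ring with two neighbouring oxygen atoms, and bromine and the aldehyde group stand on the same ring carbon.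

From the structures alone, the forecaster reasoned that the three-atom partner is rich in energy and eager to trade its pi system for two sigma bonds, so the step should release much energy. It expected the kept peroxide link, the lost conjugation with the aldehyde and the two groups on C6 to take something away from that release. For the climb, the forecaster thought that such additions are fast by nature and that the aldehyde and the bromine should activate the alkene. It expected a positive barrier all the same.

Now a convention is needed: the level is ωB97M-V/def2-TZVP//B3LYP-D3(BJ)/def2-SVP in the gas phase and the energies are given in electronic energy, unless something else is named; a barrier is counted from the separated molecules. For the exo saddle point, with the aldehyde's carbonyl group s-cis to the C3-C6 double bond, the calculation finds a -5.0 kcal/mol barrier in electronic energy above the separated molecules at ωB97M-V/def2-TZVP//B3LYP-D3(BJ)/def2-SVP in the gas phase. On that height, the blind forecast of 9.0 kcal/mol for the barrier in electronic energy above the separated molecules at ωB97M-V/def2-TZVP//B3LYP-D3(BJ)/def2-SVP in the gas phase came out 14.0 kcal/mol too high. There is another place to count from. Seen from there, the climb comes out as a 2.3 kcal/mol barrier in electronic energy above the complex of the two partners at ωB97M-V/def2-TZVP//B3LYP-D3(BJ)/def2-SVP in the gas phase.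

Next, keep the geometries and change the level: on the geometries optimised at B3LYP-D3(BJ)/def2-SVP, the saddle point's and those of the minima on both sides, the barrier in electronic energy above the separated molecules in the gas phase comes to -8.6 kcal/mol at B3LYP-D3(BJ)/def2-SVP, -4.8 kcal/mol at B3LYP-D3(BJ)/def2-TZVP, -5.7 kcal/mol at PBE0-D3(BJ)/def2-TZVP, -2.7 kcal/mol at ωB97X-D/def2-TZVP and -5.0 kcal/mol at ωB97M-V/def2-TZVP. Against the geometry's own level, in electronic energy in the gas phase, the change from B3LYP-D3(BJ)/def2-SVP to ωB97X-D/def2-TZVP//B3LYP-D3(BJ)/def2-SVP raises the barrier, counted from the separated molecules, by 5.9 kcal/mol. The medium comes after that: going from the gas phase to the SMD (solvation model based on density) continuum model of acetonitrile at B3LYP-D3(BJ)/def2-SVP, in electronic energy, raises the barrier, counted from the separated molecules, by 2.6 kcal/mol, and going from the gas phase to a conductor-like polarizable continuum model of toluene at B3LYP-D3(BJ)/def2-SVP, in electronic energy, raises the barrier, counted from the separated molecules, by 1.8 kcal/mol.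

What remains is the energy of the whole step, computed as a reaction energy of -70.8 kcal/mol in electronic energy between the separate, relaxed molecules of the two sides at ωB97M-V/def2-TZVP//B3LYP-D3(BJ)/def2-SVP in the gas phase. The blind forecast of -47.0 kcal/mol for the reaction energy in electronic energy between the separate, relaxed molecules of the two sides at ωB97M-V/def2-TZVP//B3LYP-D3(BJ)/def2-SVP in the gas phase came out 23.8 kcal/mol too high.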